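Notes on this step, for later use. Two bonds have to be made in `COC(=O)[N-:6][N+:9](C)=[CH2:8].Fc1cc(F)cc([C:3]#[CH:4])c1>>COC(=O)[N:6]1[N:9](C)[CH2:8][CH:4]=[C:3]1c1cc(F)cc(F)c1`: C8-C4 and N6-C3. Nothing is cut outright. C8-N9 drops to a single bond, and C4-C3 drops from a triple to a double bond.

Take the partners one at a time, to get the atoms straight in my head. In `COC(=O)[N-:6][N+:9](C)=[CH2:8]` the methylene carbon C8 is doubly bonded to N9, which carries a methyl group and the formal plus charge. N9 is joined to N6, which carries the formal minus charge and the methyl ester group. In `Fc1cc(F)cc([C:3]#[CH:4])c1` the triple bond is terminal: C4 carries the hydrogen, and C3 carries the aryl ring with its two fluorine atoms. The labels pair C8 with C4 and N6 with C3.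

The product `COC(=O)[N:6]1[C:3](c2cc(F)cc(F)c2)=[CH:4][CH2:8][N:9]1C` holds a five-membered ring. Around that ring run N6, N9, C8, C4 and C3, with the double bond between C4 and C3, the aryl ring on C3 and the ester group on N6. The hydrogen on C4 stays there, and the methyl group on N9 stays too.

The step drawn here, read from left to right, is a 1,3-dipolar cycloaddition of an azomethine imine to an alkyne.

Housekeeping for what comes. The level is B3LYP-D3(BJ)/def2-SVP in the gas phase, the energies are given in electronic energy and a barrier is counted from the complex of the two partners, unless something else is named. The bond orders are of Wiberg's kind, in the IAO basis.

Now the pair C8-C4 and N6-C3: at 3% of the stretch of the path in which the bonds change, the electronic energy at B3LYP-D3(BJ)/def2-SVP in the gas phase is 5.9 kcal/mol above the complex of the two partners, with C8-C4 at 2.64 Å (bond order 0.07), N6-C3 at 2.72 Å (0.05).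

How high is the climb on the way to forming C8-C4 and N6-C3? The computed climb is a barrier that comes to 10.4 kcal/mol above the complex of the two partners, in electronic energy at B3LYP-D3(BJ)/def2-SVP in the gas phase. Beside it stands a barrier that comes to 13.6 kcal/mol above the complex of the two partners, in electronic energy at ωB97M-V/def2-TZVP//B3LYP-D3(BJ)/def2-SVP in the gas phase.

Where does the transition state lie? 29% of the stretch of the path in which the bonds change lies before the transition state. Next, that saddle point by the two forming bonds C8-C4 and N6-C3: early or late is judged here by the bond orders: on average the two forming bonds have come 25% of their way at the transition state (early under 40%, late over 60%), which makes it early; the place on the way, in per cent of the stretch, is a second measure.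

Do C8-C4 and N6-C3 change together or one after the other? Along the path C8-C4 changes before N6-C3. In figures, C8-C4 reaches half of its change at 37% of the stretch of the path in which the bonds change, and N6-C3 reaches half of its change at 70% of that stretch. Which of the two stands further along at the transition state? C8-C4 is further along than N6-C3 at the transition state. Along the path the bonds change in one stage.

Once more C8-C4 and N6-C3: at 100% of the stretch of the path in which the bonds change, the electronic energy at B3LYP-D3(BJ)/def2-SVP in the gas phase is 37.5 kcal/mol below the complex of the two partners, with C8-C4 at 1.53 Å (bond order 1.00), N6-C3 at 1.53 Å (0.95).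

From the point at 100% of that stretch the energy has 17.6 kcal/mol yet to fall to the minimum at the product end of the path. The calculation gives a reaction energy of -55.1 kcal/mol between the minima at the two ends of the path, in electronic energy at B3LYP-D3(BJ)/def2-SVP in the gas phase.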